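Question: in `C[C:5](C)=[S+:9][O-:7].C[C:8]#[C:3]c1ccccn1>>C[C:5]1(C)[S:9][O:7][C:3](c2ccccn2)=[C:8]1C`, what stands on each side, which atoms are joined, and how does the step stand in its class?

Two methyl groups sit on C5, and C5 is double-bonded to S9, which bears O7; a methyl group sits on C8, and a pyridine ring sits on C3, attached through the ring carbon next to its nitrogen. The step drawn here, read from left to right, is a 1,3-dipolar cycloaddition of a sulfine (a thiocarbonyl oxide) to an alkyne.

On the left stand two separate molecules. The sulfine `C[C:5](C)=[S+:9][O-:7]` carries a formal positive charge on S9 and a formal negative charge on O7, and its atoms C5, S9 and O7 form an open chain. The alkyne `C[C:8]#[C:3]c1ccccn1` holds C8 and C3 in a triple bond. On the right stands one neutral molecule, `C[C:8]1=[C:3](c2ccccn2)[O:7][S:9][C:5]1(C)C`, with a ring of five atoms: C5, S9, O7, C3 and C8, in that order. Two bonds form: C5-C8 joins the sulfine carbon to the methyl-bearing alkyne carbon, and O7-C3 joins the oxygen to the alkyne carbon that bears the pyridine ring. Gone are the double bond between C5 and S9, which drops to a single bond, and the triple bond C8-C3, which is a double bond on the right. The formal charges on S9 and O7 are gone as well.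

The energies are electronic, in the gas phase; the geometries come from B3LYP-D3(BJ)/def2-SVP and stay the same at both levels; by reaction energy is meant the difference between the separate, relaxed molecules of the two sides. For this step the calculation gives a reaction energy of -58.6 kcal/mol at B3LYP-D3(BJ)/def2-SVP and of -39.1 kcal/mol at B3LYP-D3(BJ)/def2-TZVP: the reaction energy shifts by +19.5 kcal/mol. In this class, with 679 steps counted, the shift has its median at +19.0 kcal/mol; +17.7 kcal/mol to +20.7 kcal/mol holds eight of ten; this step, one of those counted, lies inside that span. For a further step in this class, its reaction energy at B3LYP-D3(BJ)/def2-SVP plus 19.0 kcal/mol stands for the one at B3LYP-D3(BJ)/def2-TZVP; the margin is 1.7 kcal/mol, that span's farthest reach from its median; what the margin covers is the shift's spread among the counted steps, not the error of either level. Worked on this step, -58.6 kcal/mol plus 19.0 kcal/mol makes -39.6 kcal/mol, against -39.1 kcal/mol at B3LYP-D3(BJ)/def2-TZVP; the difference, 0.5 kcal/mol, is inside the margin.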